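This case concerns one step, drawn as `C[C:1]1=[C:4](Br)[CH2:3]O[CH2:9]1>>C[c:1]1[c:4](Br)[cH:3]o[cH:9]1.[H][H]`. The ring of the reactant has five members: four carbons and one oxygen. Both reacting carbons, C3 and C9, are methylene carbons, and each is bonded to the ring oxygen. C3 also stands next to C4, which bears the bromine; C9 also stands next to C1, which bears the methyl group. C1 and C4 are joined by the one double bond of the ring. The step drawn here, read from left to right, is a loss of dihydrogen from a five-membered ring (a 1,4-elimination across the ring). Read from the drawing, H3-C3 breaks, C9-H9 breaks and H3-H9 forms, a new bond between two hydrogens that started on different carbons. The ring bonds change in the same step: C3-C4 and C1-C9 gain double-bond character, and C4-C1 drops to a single bond.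

Three questions are open. How high is the saddle point that separates these two structures? How far does that figure move when the energy method changes and the structures stay fixed? Where does the step end, counted from its start?

A barrier has a definite value once its terms are named: barriers are counted from the reactant at its lowest located minimum; unless something else is named they are given in electronic energy, in the gas phase, at ωB97M-V/def2-TZVP//B3LYP-D3(BJ)/def2-SVP. For this ring, the saddle point carries a barrier of 56.3 kcal/mol in electronic energy above the reactant at its lowest located minimum at ωB97M-V/def2-TZVP//B3LYP-D3(BJ)/def2-SVP in the gas phase.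

That figure belongs to one choice of method, and the same saddle point can be quoted with others. Keeping the structures of the saddle point and of the minima on both sides as B3LYP-D3(BJ)/def2-SVP gave them, the barrier in electronic energy above the reactant at its lowest located minimum in the gas phase is 53.2 kcal/mol at B3LYP-D3(BJ)/def2-SVP, 55.0 kcal/mol at B3LYP-D3(BJ)/def2-TZVP, 58.6 kcal/mol at M06-2X/6-31G(d), 56.3 kcal/mol at ωB97X-D/def2-SVP and 56.3 kcal/mol at ωB97M-V/def2-TZVP. The comparison can also be put as a shift from the level that supplied the geometries. In electronic energy in the gas phase, the change from B3LYP-D3(BJ)/def2-SVP to B3LYP-D3(BJ)/def2-TZVP//B3LYP-D3(BJ)/def2-SVP raises the barrier, counted from the reactant at its lowest located minimum, by 1.8 kcal/mol. In the same way, in electronic energy in the gas phase, the change from B3LYP-D3(BJ)/def2-SVP to ωB97X-D/def2-SVP//B3LYP-D3(BJ)/def2-SVP raises the barrier, counted from the reactant at its lowest located minimum, by 3.1 kcal/mol. The third comparison runs alongside these: in electronic energy in the gas phase, the change from B3LYP-D3(BJ)/def2-SVP to M06-2X/6-31G(d)//B3LYP-D3(BJ)/def2-SVP raises the barrier, counted from the reactant at its lowest located minimum, by 5.4 kcal/mol.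

What remains is the far side of the saddle point, where two molecules stand, `Cc1cocc1Br` and `[H][H]`. The step shows a reaction energy in electronic energy between the minima at the two ends of the path at ωB97M-V/def2-TZVP//B3LYP-D3(BJ)/def2-SVP in the gas phase that comes to 16.7 kcal/mol. The path has a reaction energy in electronic energy between the minima at the two ends of the path at B3LYP-D3(BJ)/def2-SVP in the gas phase that comes to 15.3 kcal/mol.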